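`CS(=O)(=O)[N:8]=[N+:6]=[N-:7].C[CH:1]=[CH2:2]`

What happens to the barrier of the cycloaddition of the azide `CS(=O)(=O)N=[N+]=[N-]` to a terminal alkene when the methyl group on C1 is replaced by an acetoxy group?

The methyl member, as drawn, is `CS(=O)(=O)[N:8]=[N+:6]=[N-:7].C[CH:1]=[CH2:2]>>CS(=O)(=O)[N:8]1[N:6]=[N:7][C@H:1](C)[CH2:2]1`, and the acetoxy member is `CS(=O)(=O)[N:8]=[N+:6]=[N-:7].CC(=O)O[CH:1]=[CH2:2]>>CC(=O)O[C@@H:1]1[N:7]=[N:6][N:8](S(C)(=O)=O)[CH2:2]1`. In both, the sulfonyl group sits on N8, N7 is the free terminal nitrogen, and C2 is a bare methylene end. The group that varies sits directly on C1, an atom that gains a bond, and it is joined there through carbon in one member and through oxygen in the other. Two bonds form, N8-C2 and N7-C1, and C2-C1 and N8-N6 each drop to a single bond. The product holds a five-membered ring of three nitrogens and two carbons.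

The forecaster reasoned that the sulfonyl group would pull density from the nitrogen chain and leave an electron-poor azide. It expected donation from the alkene into the azide to govern the reaction. The forecaster argued that the lone pairs of the ester oxygen would raise the alkene's donor orbital. It judged that the ester carbonyl would temper this donation, but that the oxygen would still donate much more strongly than a methyl group. The forecaster expected the acetoxy member to have the lower barrier, and it guessed a definite size for that gap.

Unless the sentence names something else, read every energy as electronic energy at ωB97M-V/def2-TZVP on geometries from B3LYP-D3(BJ)/def2-SVP in the gas phase and every barrier as measured from the separated molecules. The direction of the effect comes first: the blind forecast that the acetoxy member would have the lower barrier does not hold: the barrier in electronic energy above the separated molecules at ωB97M-V/def2-TZVP//B3LYP-D3(BJ)/def2-SVP in the gas phase for the acetoxy member, 21.1 kcal/mol, is higher than that for the methyl member, 19.4 kcal/mol. The blind forecast of 2.5 kcal/mol for the gap by which the acetoxy member would lie below the other, both barriers taken in electronic energy above the separated molecules at ωB97M-V/def2-TZVP//B3LYP-D3(BJ)/def2-SVP in the gas phase, came out 4.2 kcal/mol too large. Read from one member to the other in the calculation, the barrier in electronic energy above the separated molecules at ωB97M-V/def2-TZVP//B3LYP-D3(BJ)/def2-SVP in the gas phase of the acetoxy member lies 1.7 kcal/mol above that of the methyl member.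

Now the transition states. The charges are IAO charges and the bond orders are of Wiberg's kind, in the IAO basis, at B3LYP-D3(BJ)/def2-SVP. The varied group sits on C1. The bond to ask about now is N7-C1, with N8-C2 beside it. At the transition state of the acetoxy member, N7-C1 and N8-C2 are about equally far along. The transition state is early in both members. Across the pair, the two members are about the same in the mean share of their change in bond order that the two forming bonds have made, the charge on N8, the charge on N7, the charge on C2 and the synchronicity, all at the transition state. On C1 itself, the atom that carries the change, the charge on C1 at the transition state of the methyl member, -0.11 e, is more negative than that at the transition state of the acetoxy member, 0.04 e. At the product end of the path, the reaction energy in electronic energy between the separate, relaxed molecules of the two sides at ωB97M-V/def2-TZVP//B3LYP-D3(BJ)/def2-SVP in the gas phase for the methyl member, -31.4 kcal/mol, is lower than that for the acetoxy member, -29.0 kcal/mol. The two barriers can also be read at the level of the geometries, where the barrier in electronic energy above the separated molecules at B3LYP-D3(BJ)/def2-SVP in the gas phase for the methyl member, 12.7 kcal/mol, is lower than that for the acetoxy member, 14.8 kcal/mol.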